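The bonds to be made and broken, named by their atom labels, stand in the drawn reaction `N[C:2](N)=[CH2:7].C=[C:1](C)[NH2:9]>>C=[C:1](C)[CH2:7][C:2](N)(N)[NH2:9]`. The steps classed with this one are steps that start from two molecules, taken from a public data set and computed anew; they share one pattern of bonds with it: a carbon-carbon bond forms, a carbon-nitrogen bond forms, a carbon-nitrogen bond breaks and a carbon-carbon double bond becomes a single bond. The class takes in which changing bonds share an atom and leaves out all else in a structure; in size the members go up to 10 non-hydrogen atoms. C1-C7 and N9-C2 are the two bonds that form, C1-N9 is the bond that breaks, and C2-C7 drops to a single bond. One molecule, `[CH2:7]=[C:2](N)N`, is an ethene with two amino groups on one carbon: that carbon is C2, which bears no hydrogen, and the other end of its double bond is C7, a methylene carbon with two hydrogens. The partner, `C=[C:1](C)[NH2:9]`, has a propene skeleton: its substituted carbon C1 carries a methyl group, a methylene end joined by a double bond, and the amino group whose nitrogen is N9. Neither molecule has a ring or a formal charge. At the saddle point C1, C7, C2 and N9 are the four atoms of a ring of reacting atoms. In the product, C7 is a methylene bridge between C1 and C2; C2 bears three amino groups, N9 among them, and C1 bears carbon substituents alone. Barriers from the separated molecules, in electronic energy, in the gas phase, on geometries optimised at B3LYP-D3(BJ)/def2-SVP. 63.9 kcal/mol at B3LYP/def2-SVP, 56.7 kcal/mol at B3LYP-D3(BJ)/def2-SVP: this step's barrier moves by -7.2 kcal/mol between the two. In its class, 217 steps computed alike, the same change comes to -7.1 kcal/mol in the median and to between -9.3 kcal/mol and -5.9 kcal/mol in eight of ten: this step lies inside that span. A next step of this class computed alike: its barrier at B3LYP/def2-SVP plus the class's median, give or take 2.2 kcal/mol, is what to expect at B3LYP-D3(BJ)/def2-SVP: it held in eight of ten or more of these steps. Taken as it is, this step's barrier at B3LYP/def2-SVP misses the one at B3LYP-D3(BJ)/def2-SVP by 7.2 kcal/mol; the sum with the median, 56.8 kcal/mol, is 0.1 kcal/mol off, within the allowance. This step is one of the 217 steps counted.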